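`COC(=O)[C@:2]12[C@@H](c3ccco3)C[C@H:5]([CH:3]=[CH:9]1)[O:7][C:4]2=O`

Let us start with what sits around the reacting atoms. C2 carries the methyl ester group and is bonded to the lactone carbonyl carbon C4. C5 carries the lactone oxygen O7. The furyl group stands on the ring carbon next to C2, and C9 and C3 are the two ends of the ring's double bond. The bridge of C4 and O7 spans C2 and C5 across a six-membered carbocycle.

On the board we write the step as `COC(=O)[C@:2]12[C@@H](c3ccco3)C[C@H:5]([CH:3]=[CH:9]1)[O:7][C:4]2=O>>COC(=O)[C:2]1=[CH:9][CH:3]=[CH:5]C[C@@H]1c1ccco1.O=[C:4]=[O:7]`.

The step drawn here, read from left to right, is a retro-Diels-Alder loss of carbon dioxide from the bicyclic adduct of a 2-pyrone and an alkene.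

Reading across the arrow, C2-C4 breaks and C5-O7 breaks. C2-C9 rises to a double bond, and so does C3-C5. C9-C3 drops to a single bond. O7-C4 rises to a double bond in the carbon dioxide that leaves.

What did a blind forecaster make of these structures? The forecaster reasoned that two single bonds would have to break before the diene and carbon dioxide could give back their stabilization. The forecaster thought the ester on C2 would help by conjugating with the incipient diene. For the energy of the step, the forecaster reasoned that the second carbon-oxygen double bond of carbon dioxide would supply the driving force. It thought that opening the bicycle would add to that gain. The product should temper the gain by being only a cyclohexadiene. The step should be exothermic.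

Now we need numbers. Energies are given in electronic energy at ωB97M-V/def2-TZVP//B3LYP-D3(BJ)/def2-SVP in the gas phase, unless something else is named, and a barrier is counted from the reactant at its lowest located minimum. For the climb to the saddle point, the calculation gives a barrier in electronic energy above the reactant at its lowest located minimum at ωB97M-V/def2-TZVP//B3LYP-D3(BJ)/def2-SVP in the gas phase that comes to 37.5 kcal/mol. The blind forecast of 32.0 kcal/mol for the barrier in electronic energy above the reactant at its lowest located minimum at ωB97M-V/def2-TZVP//B3LYP-D3(BJ)/def2-SVP in the gas phase lies 5.5 kcal/mol under the calculated value.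

Where do we start the count? Our board has two zeros: the reactant at its lowest located minimum and the minimum at the reactant end of the path. Counting from that second zero, we have a barrier in electronic energy above the minimum at the reactant end of the path at ωB97M-V/def2-TZVP//B3LYP-D3(BJ)/def2-SVP in the gas phase that comes to 36.3 kcal/mol.

Next we keep the geometries and change the level. Side by side, on the geometries optimised at B3LYP-D3(BJ)/def2-SVP, the saddle point's and those of the minima on both sides, the barrier in electronic energy above the reactant at its lowest located minimum in the gas phase comes to 30.8 kcal/mol at B3LYP-D3(BJ)/def2-SVP, 30.4 kcal/mol at B3LYP/6-31G(d), 28.8 kcal/mol at B3LYP-D3(BJ)/def2-TZVP, 39.4 kcal/mol at M06-2X/6-31G(d) and 37.5 kcal/mol at ωB97M-V/def2-TZVP. We take the shifts one line at a time. Set against B3LYP-D3(BJ)/def2-SVP, B3LYP-D3(BJ)/def2-TZVP//B3LYP-D3(BJ)/def2-SVP lowers the barrier, counted from the reactant at its lowest located minimum, by 2.0 kcal/mol, both in electronic energy in the gas phase. The next line on the board is a second functional. Set against B3LYP-D3(BJ)/def2-SVP, M06-2X/6-31G(d)//B3LYP-D3(BJ)/def2-SVP raises the barrier, counted from the reactant at its lowest located minimum, by 8.6 kcal/mol, both in electronic energy in the gas phase. One more line remains. Set against B3LYP-D3(BJ)/def2-SVP, B3LYP/6-31G(d)//B3LYP-D3(BJ)/def2-SVP moves the barrier, counted from the reactant at its lowest located minimum, by 0.4 kcal/mol, which counts as about the same, both in electronic energy in the gas phase.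

Four solvent shifts remain to write down, two models for each of two solvents. Going from the gas phase to a conductor-like polarizable continuum model of acetonitrile at B3LYP-D3(BJ)/def2-SVP, in electronic energy, lowers the barrier, counted from the reactant at its lowest located minimum, by 1.9 kcal/mol, and going from the gas phase to the SMD (solvation model based on density) continuum model of acetonitrile at B3LYP-D3(BJ)/def2-SVP, in electronic energy, lowers the barrier, counted from the reactant at its lowest located minimum, by 1.7 kcal/mol. Next comes the second solvent. Going from the gas phase to a conductor-like polarizable continuum model of toluene at B3LYP-D3(BJ)/def2-SVP, in electronic energy, moves the barrier, counted from the reactant at its lowest located minimum, by 0.9 kcal/mol, which counts as about the same, and going from the gas phase to the SMD (solvation model based on density) continuum model of toluene at B3LYP-D3(BJ)/def2-SVP, in electronic energy, moves the barrier, counted from the reactant at its lowest located minimum, by 0.6 kcal/mol, which counts as about the same.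

Where does the step lead? We write down a reaction energy of -16.2 kcal/mol in electronic energy between the minima at the two ends of the path at B3LYP-D3(BJ)/def2-SVP in the gas phase. We add a reaction energy of -11.7 kcal/mol in electronic energy between the minima at the two ends of the path at ωB97M-V/def2-TZVP//B3LYP-D3(BJ)/def2-SVP in the gas phase. We also find a reaction energy of -8.6 kcal/mol in electronic energy between the separate, relaxed molecules of the two sides at ωB97M-V/def2-TZVP//B3LYP-D3(BJ)/def2-SVP in the gas phase. For the energy of the whole step, the blind forecast of -13.0 kcal/mol for the reaction energy in electronic energy between the separate, relaxed molecules of the two sides at ωB97M-V/def2-TZVP//B3LYP-D3(BJ)/def2-SVP in the gas phase lies 4.4 kcal/mol under the calculated value.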